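`CC[C:2](C)=[N+:7]=[N-:8].CS[CH:5]=[CH2:6]`

The ring comes first. At the saddle point the reacting atoms C2, N7, N8, C5 and C6 form a ring of five atoms. I read the two partners. One is `CC[C:2](C)=[N+:7]=[N-:8]`. C2 carries an ethyl group and a methyl group and is joined to N7, and N7 is joined to the end nitrogen N8. The other is `CS[CH:5]=[CH2:6]`. C5 carries the methylthio group and C6 is the methylene end.

Now the bonds. C2-C6 forms. N8-C5 forms. That makes two new bonds, and they close the ring. C2-N7 drops to a single bond. C6-C5 drops to a single bond. The result is `CC[C@:2]1(C)[N:7]=[N:8][C@@H:5](SC)[CH2:6]1`. I check it: the sulfur group stands on C5, next to N8, and C6 sits between C5 and C2. Good.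

I need a convention before any energy. For the rest of my notes, the level is B3LYP-D3(BJ)/def2-SVP in the gas phase and the energies are given in electronic energy, unless something else is named; a barrier is counted from the separated molecules. The saddle point and the minima on both sides were optimised at that level. All other levels are single points on those structures.

What is open? How does the barrier differ at each of the other levels? I take the shifts first, one level at a time.

I begin with a neighbouring name: going from B3LYP-D3(BJ)/def2-SVP to B3LYP/6-31G(d)//B3LYP-D3(BJ)/def2-SVP, in electronic energy in the gas phase, raises the barrier, counted from the separated molecules, by 7.2 kcal/mol. The next name in line: going from B3LYP-D3(BJ)/def2-SVP to B3LYP-D3(BJ)/6-31G(d)//B3LYP-D3(BJ)/def2-SVP, in electronic energy in the gas phase, lowers the barrier, counted from the separated molecules, by 1.3 kcal/mol. Next the triple-zeta set: going from B3LYP-D3(BJ)/def2-SVP to B3LYP-D3(BJ)/def2-TZVP//B3LYP-D3(BJ)/def2-SVP, in electronic energy in the gas phase, raises the barrier, counted from the separated molecules, by 2.7 kcal/mol. Then a different name: going from B3LYP-D3(BJ)/def2-SVP to M06-2X/6-311+G(d,p)//B3LYP-D3(BJ)/def2-SVP, in electronic energy in the gas phase, raises the barrier, counted from the separated molecules, by 2.4 kcal/mol. One is left: going from B3LYP-D3(BJ)/def2-SVP to ωB97X-D/def2-TZVP//B3LYP-D3(BJ)/def2-SVP, in electronic energy in the gas phase, raises the barrier, counted from the separated molecules, by 5.8 kcal/mol.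

How high is the barrier itself at each level? My starting value is a barrier of 7.0 kcal/mol in electronic energy above the separated molecules at B3LYP-D3(BJ)/def2-SVP in the gas phase. In the same order as above, I write down a barrier of 14.3 kcal/mol in electronic energy above the separated molecules at B3LYP/6-31G(d)//B3LYP-D3(BJ)/def2-SVP in the gas phase. After it stands a barrier of 5.7 kcal/mol in electronic energy above the separated molecules at B3LYP-D3(BJ)/6-31G(d)//B3LYP-D3(BJ)/def2-SVP in the gas phase. The third entry is a barrier of 9.7 kcal/mol in electronic energy above the separated molecules at B3LYP-D3(BJ)/def2-TZVP//B3LYP-D3(BJ)/def2-SVP in the gas phase. The fourth is a barrier of 9.5 kcal/mol in electronic energy above the separated molecules at M06-2X/6-311+G(d,p)//B3LYP-D3(BJ)/def2-SVP in the gas phase. The fifth is a barrier of 12.8 kcal/mol in electronic energy above the separated molecules at ωB97X-D/def2-TZVP//B3LYP-D3(BJ)/def2-SVP in the gas phase.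

What about the energy of the whole step? The geometry's own level yields a reaction energy in electronic energy between the separate, relaxed molecules of the two sides at B3LYP-D3(BJ)/def2-SVP in the gas phase that comes to -37.4 kcal/mol. I keep the same order and note a reaction energy in electronic energy between the separate, relaxed molecules of the two sides at B3LYP/6-31G(d)//B3LYP-D3(BJ)/def2-SVP in the gas phase that comes to -32.5 kcal/mol. Then comes a reaction energy in electronic energy between the separate, relaxed molecules of the two sides at B3LYP-D3(BJ)/6-31G(d)//B3LYP-D3(BJ)/def2-SVP in the gas phase that comes to -40.9 kcal/mol. Then a reaction energy in electronic energy between the separate, relaxed molecules of the two sides at B3LYP-D3(BJ)/def2-TZVP//B3LYP-D3(BJ)/def2-SVP in the gas phase that comes to -32.7 kcal/mol. Then a reaction energy in electronic energy between the separate, relaxed molecules of the two sides at M06-2X/6-311+G(d,p)//B3LYP-D3(BJ)/def2-SVP in the gas phase that comes to -43.4 kcal/mol. My closing entry is a reaction energy in electronic energy between the separate, relaxed molecules of the two sides at ωB97X-D/def2-TZVP//B3LYP-D3(BJ)/def2-SVP in the gas phase that comes to -40.1 kcal/mol.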